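What does it cost to close the new ring in this step? Look at the reaction as drawn: `[C@@H]1(CCC([C@H](CC=C(C)C)C1=C)(C)C)Cc1c([c:5]c(c(C(=O)[C@@H](C)CC)c1O)O)OC[CH:3]=[CH2:4]>>O=C(c1c([c:5]2c(OC[C@H:3]2[CH2:4])c(c1O)C[C@H]1CCC(C)(C)[C@H](CC=C(C)C)C1=C)O)[C@@H](C)CC`. As drawn, the step is a closure of a five-membered ring by an aryl radical onto an allyl group.

Start with the left side. Where is the radical? It sits on C5, a ring carbon that carries no substituent. Which groups are its neighbours? On one side stands a ring carbon with a hydroxyl group, on the other a ring carbon with the ether oxygen. That oxygen carries a methylene group, and this methylene carries C3, which is double-bonded to the terminal carbon C4.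

Now compare the right side. Which bonds change? The bond C3-C5 forms, and C4-C3 turns into a single bond. Does a bond have to break? As drawn, none does. The radical now sits on C4, a methylene end.

So how far apart are C3 and C5 at the saddle, and how long is C4-C3 there? You find a C3-C5 length of 2.35 Å in the transition state, with C4-C3 of length 1.34 Å in the transition state. Set that beside the reactant, which has C4-C3 at 1.32 Å in the path's first minimum. The product has C3-C5 at 1.51 Å at the path's product end, with C4-C3 at 1.48 Å at the product end of the path.

Now for the cost. Numbers mean gas-phase free energy (1 atm, 298 K, low modes after Grimme), measured from the reactant-side minimum. Behind structures and energies stands a neural network potential named OrbMol v2. How high is the climb? In the calculation, this step has a barrier that comes to 2.0 kcal/mol. And where does the step finish? The calculation gives it a reaction energy that comes to -35.8 kcal/mol between the path's two minima. A single initial conformer stands behind the barrier. The potential approximates ωB97M-V with def2-TZVPD.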